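In `C[SiH:4](C)[O:1]/[CH:3]=[CH:2]\[CH:7]=[N:8]\c1ccccc1>>C[SiH:4](C)[N:8](c1ccccc1)/[CH:7]=[CH:2]\[CH:3]=[O:1]` the bond to make is N8-Si4 and the bond to break is O1-Si4. The step drawn here, read from left to right, is a 1,5-shift of a silyl group from oxygen to nitrogen. The reactant, `C[SiH:4](C)[O:1]/[CH:3]=[CH:2]\[CH:7]=[N:8]\c1ccccc1`, holds an open chain of five reacting atoms: O1, C3, C2, C7 and N8. Si4 sits on O1 and bears two methyl groups and one hydrogen. O1 is singly bonded to C3, and C3 is joined to C2 by a double bond, with O1 and C7 cis across it as drawn. C2 and C7 are linked by a single bond. C7 is doubly bonded to N8, an imine nitrogen that bears a phenyl group. Each of C3, C2 and C7 carries one hydrogen. In the product, `C[SiH:4](C)[N:8](/[CH:7]=[CH:2]\[CH:3]=[O:1])c1ccccc1`, N8 bears Si4, the phenyl group and C7, all through single bonds. N8-C7 drops to a single bond and C7-C2 rises to a double bond. C2-C3 drops to a single bond and C3-O1 rises to a double bond, so O1 is now the oxygen of an aldehyde at C3. Barriers from the reactant at its lowest located minimum, in electronic energy, in the gas phase, on geometries optimised at B3LYP-D3(BJ)/def2-SVP. The barrier of this step: 8.3 kcal/mol at M06-2X/def2-TZVP; 6.5 kcal/mol at ωB97M-V/def2-TZVP; the move, -1.8 kcal/mol. Of its class 64 steps are computed alike: for them that move has a median of -1.2 kcal/mol, and eight of ten lie between -1.8 kcal/mol and -0.7 kcal/mol: this step lies at the lower edge of that span. What to allow for on a next step of this class computed alike: 0.6 kcal/mol around the barrier at M06-2X/def2-TZVP with the class's median added, as in eight of ten or more of these steps. Taken as it is, this step's barrier at M06-2X/def2-TZVP misses the one at ωB97M-V/def2-TZVP by 1.8 kcal/mol; the class's median added gives a sum of 7.1 kcal/mol, 0.6 kcal/mol away: within the allowance. This step belongs to the 64 steps counted.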